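Let us start with what stands on the board. The ring in `Fc1ccc(-[n:1]2[n:5][cH:6][n:8][n:4]2)cc1` has five atoms, four nitrogens and one carbon. N1 carries the para-fluorophenyl group, C6 carries the ring's only hydrogen, and N5 lies between N1 and C6. N4 and N8 are bonded to each other and carry no substituent. The whole step, from left to right, is `Fc1ccc(-[n:1]2[n:5][cH:6][n:8][n:4]2)cc1>>Fc1ccc([N-:1][N+:5]#[CH:6])cc1.[N:8]#[N:4]`. As drawn, from left to right, this step is a loss of dinitrogen from a 2-substituted tetrazole to a nitrile imine.

Two bonds break, C6-N8 and N1-N4, and N4 and N8 leave as dinitrogen, `N#N`. What remains is an open chain: the aryl group on N1, which now has a formal minus charge, then N5 with a formal plus charge, then C6, drawn with a triple bond to N5.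

The saddle point and the minima on both sides of it were optimised at B3LYP-D3(BJ)/def2-SVP, and every other level we bring in is a single point on those geometries. How high does the saddle point stand above the tetrazole? How far does that number differ from one level to the next? The setting, unless another is named: electronic energy, B3LYP-D3(BJ)/def2-SVP, the gas phase, with a barrier measured from the reactant at its lowest located minimum.

The calculation starts us off with a barrier that comes to 40.4 kcal/mol above the reactant at its lowest located minimum, in electronic energy at B3LYP-D3(BJ)/def2-SVP in the gas phase. Changing the basis set alone, we come to a barrier that comes to 37.1 kcal/mol above the reactant at its lowest located minimum, in electronic energy at B3LYP-D3(BJ)/def2-TZVP//B3LYP-D3(BJ)/def2-SVP in the gas phase. A different functional on that basis set brings a barrier that comes to 48.3 kcal/mol above the reactant at its lowest located minimum, in electronic energy at ωB97M-V/def2-TZVP//B3LYP-D3(BJ)/def2-SVP in the gas phase. The remaining level changes functional and basis set once again, and there we write down a barrier that comes to 47.7 kcal/mol above the reactant at its lowest located minimum, in electronic energy at ωB97X-D/6-311+G(d,p)//B3LYP-D3(BJ)/def2-SVP in the gas phase.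

What about the two ends of the step, the tetrazole on one side and the open chain with dinitrogen on the other? We begin again with the level of the geometry, which has a reaction energy of 21.4 kcal/mol between the separate, relaxed molecules of the two sides, in electronic energy at B3LYP-D3(BJ)/def2-SVP in the gas phase. The change of basis set brings a reaction energy of 14.8 kcal/mol between the separate, relaxed molecules of the two sides, in electronic energy at B3LYP-D3(BJ)/def2-TZVP//B3LYP-D3(BJ)/def2-SVP in the gas phase. Next on the board goes a reaction energy of 22.1 kcal/mol between the separate, relaxed molecules of the two sides, in electronic energy at ωB97M-V/def2-TZVP//B3LYP-D3(BJ)/def2-SVP in the gas phase. The remaining entry is a reaction energy of 23.3 kcal/mol between the separate, relaxed molecules of the two sides, in electronic energy at ωB97X-D/6-311+G(d,p)//B3LYP-D3(BJ)/def2-SVP in the gas phase.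

Now the shifts in the barrier, in that same order of levels. For the change of basis set, set against B3LYP-D3(BJ)/def2-SVP, B3LYP-D3(BJ)/def2-TZVP//B3LYP-D3(BJ)/def2-SVP lowers the barrier, counted from the reactant at its lowest located minimum, by 3.3 kcal/mol; both barriers are in electronic energy in the gas phase. Turning to the next level, set against B3LYP-D3(BJ)/def2-SVP, ωB97M-V/def2-TZVP//B3LYP-D3(BJ)/def2-SVP raises the barrier, counted from the reactant at its lowest located minimum, by 7.9 kcal/mol; both barriers are in electronic energy in the gas phase. And for the remaining level, set against B3LYP-D3(BJ)/def2-SVP, ωB97X-D/6-311+G(d,p)//B3LYP-D3(BJ)/def2-SVP raises the barrier, counted from the reactant at its lowest located minimum, by 7.3 kcal/mol; both barriers are in electronic energy in the gas phase.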